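In `CC(C)(C)[S@@:7](=O)[O:1][CH2:6][C:8](Br)=[CH2:4]`, S7 carries a tert-butyl group and a doubly bonded oxygen, and O1 links it to the methylene carbon C6. The neighbouring carbon C8 bears bromine and is doubly bonded to the terminal methylene carbon C4. The step as drawn is `CC(C)(C)[S@@:7](=O)[O:1][CH2:6][C:8](Br)=[CH2:4]>>CC(C)(C)[S:7](=O)([CH2:4][C:8](Br)=[CH2:6])=[O:1]`. In the product, S7 carries two oxygens, the tert-butyl group and C4, while bromine stays on C8 and C6 is the terminal methylene carbon. C4-S7 forms and C6-O1 breaks. C4-C8 drops to a single bond, C8-C6 rises to a double bond, and O1-S7 gains double-bond character. The step drawn here, read from left to right, is a [2,3] rearrangement of an allyl sulfinate to an allyl sulfone. At the transition state, the reacting atoms form a ring of five atoms.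

How high is the saddle point of this step? Which number deserves the name of barrier, and how far do the kind of energy and the starting point of the count move it? Energies are given in electronic energy at ωB97M-V/def2-TZVP//B3LYP-D3(BJ)/def2-SVP in the gas phase and a barrier is counted from the reactant at its lowest located minimum, unless something else is named. For the bare electronic energy, the calculation finds a barrier of 36.0 kcal/mol above the reactant at its lowest located minimum, in electronic energy at ωB97M-V/def2-TZVP//B3LYP-D3(BJ)/def2-SVP in the gas phase. The zero-point term brings a barrier of 34.8 kcal/mol above the reactant at its lowest located minimum, in electronic energy with zero-point energy at ωB97M-V/def2-TZVP//B3LYP-D3(BJ)/def2-SVP in the gas phase. The thermal correction to the enthalpy then brings a barrier of 34.4 kcal/mol above the reactant at its lowest located minimum, in enthalpy at ωB97M-V/def2-TZVP//B3LYP-D3(BJ)/def2-SVP in the gas phase.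

The free energy of activation is the difference in Gibbs free energy between the transition state and the reactant, and it is the quantity that enters the rate constant of transition state theory. For this saddle point, the free-energy treatment yields a barrier of 36.2 kcal/mol above the reactant at its lowest located minimum, in free energy (harmonic, 1 atm) at ωB97M-V/def2-TZVP//B3LYP-D3(BJ)/def2-SVP in the gas phase. The treatment of the low modes brings a barrier of 35.5 kcal/mol above the reactant at its lowest located minimum, in free energy (low modes after Grimme, 1 atm) at ωB97M-V/def2-TZVP//B3LYP-D3(BJ)/def2-SVP in the gas phase. A change of standard state gives a barrier of 36.2 kcal/mol above the reactant at its lowest located minimum, in free energy (harmonic, 1 M) at ωB97M-V/def2-TZVP//B3LYP-D3(BJ)/def2-SVP in the gas phase and, with the low modes treated in the same way as before, a barrier of 35.5 kcal/mol above the reactant at its lowest located minimum, in free energy (low modes after Grimme, 1 M) at ωB97M-V/def2-TZVP//B3LYP-D3(BJ)/def2-SVP in the gas phase.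

From where is the count taken? The step has one reactant, and there are no two partners to separate. All the values so far start from that reactant at its lowest located minimum. The path itself offers a starting point of its own, with a barrier of 36.0 kcal/mol above the minimum at the reactant end of the path, in electronic energy at ωB97M-V/def2-TZVP//B3LYP-D3(BJ)/def2-SVP in the gas phase.

Where does the step lead? The step has a reaction energy of -9.0 kcal/mol between the minima at the two ends of the path, in electronic energy at ωB97M-V/def2-TZVP//B3LYP-D3(BJ)/def2-SVP in the gas phase. The path shows a reaction energy of 3.7 kcal/mol between the minima at the two ends of the path, in electronic energy at B3LYP-D3(BJ)/def2-SVP in the gas phase.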